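`OC[C:8](/[CH:9]=[CH:7]\[CH:4]=[CH2:6])=[CH2:1]>>OC[C:8]1=[CH:9][CH:7]=[CH:4][CH2:6][CH2:1]1`

`CNC(=O)[C:8](/[CH:9]=[CH:7]\[CH:4]=[CH2:6])=[CH2:1]>>CNC(=O)[C:8]1=[CH:9][CH:7]=[CH:4][CH2:6][CH2:1]1`

Each of the two reactions drawn here, read from left to right, is a 6 pi electrocyclic ring closure.

In both reactions the same six carbons react: C1, C8, C9, C7, C4 and C6 make up an open conjugated chain with three double bonds, C1-C8, C9-C7 and C4-C6, and its two ends, C1 and C6, are methylene carbons. The central double bond is drawn with C4 and C8 cis to each other. Each molecule is a triene with one substituent on this chain. The new bond C6-C1 forms between the two chain ends, and no bond breaks as drawn. C8-C1 drops to a single bond, C7-C9 drops to a single bond, and C6-C4 drops to a single bond. C9-C8 rises to a double bond, and C4-C7 rises to a double bond. The one group that differs sits on C8: the hydroxymethyl member carries a methylene carbon bearing a hydroxyl group there, and the methylcarbamoyl member carries an amide carbonyl carbon whose nitrogen bears a methyl group. C8 is an inner carbon of the chain, joined directly to C1, one of the two atoms of the new bond. Each product is a cyclohexadiene, its six-membered ring running through C8, C9, C7, C4, C6 and C1, with the group of its member still on C8.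

Two barriers that lie 1.0 kcal/mol or less apart count as too close to call; the numbers compared are electronic energies at B3LYP-D3(BJ)/def2-SVP; both members' barriers are counted from the reactant at its lowest located minimum; each structure is the one optimised in the gas phase, with the solvent model added by a single-point calculation. For the hydroxymethyl member the barrier in the gas phase is 26.0 kcal/mol, for the methylcarbamoyl member it is 24.9 kcal/mol; the methylcarbamoyl member's is the lower by 1.1 kcal/mol. In a conductor-like polarizable continuum model of toluene, the hydroxymethyl member has a barrier of 25.9 kcal/mol and the methylcarbamoyl member one of 24.3 kcal/mol; the gap is 1.6 kcal/mol, and the lower barrier is the methylcarbamoyl member's. Between the gas phase and the conductor-like model of toluene the two barriers move by -0.1 kcal/mol (the hydroxymethyl member) and -0.6 kcal/mol (the methylcarbamoyl member); the gap between the two, counted as the methylcarbamoyl member's barrier less the hydroxymethyl member's, changes from -1.1 kcal/mol to -1.6 kcal/mol, by 0.5 kcal/mol. For the 108 pairs counted in this class, which 88 reactions make up, the same change of medium moves a barrier by 0.1 kcal/mol in the median and a pair's gap by 0.1 kcal/mol, sizes without sign; eight of ten gaps move by 0.3 kcal/mol or less; where the gap is called in the gas phase, in 74 pairs, the order holds in the conductor-like model of toluene in 70, turns in none and is too close to call in 4; the count takes in this pair too. If a further pair of this class is in question, the gap in the gas phase stands for the gap in the conductor-like model of toluene, give or take 0.3 kcal/mol in eight cases of ten; the barriers themselves move no further in this class: 0.1 kcal/mol in the median against 0.1 kcal/mol; what is counted is what the change of medium does to a pair's gap, not the error of the continuum model. Worked on this pair: a move of 0.5 kcal/mol, beyond the allowance of 0.3 kcal/mol; the order of the two holds, with the methylcarbamoyl member the lower in the gas phase as in the conductor-like model of toluene.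

How often such an estimate holds was counted on some computed cases of the class; for further cases it may hold less often.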